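Start with the bonds, and take the drawing in front of you: in `CC[CH2:9][C:5][N:1](C)C>>CC/[CH:9]=[CH:5]/[N:1](C)C`, H9-C5 has to form and H9-C9 has to break. What do you count at C5 on the left? Two bonds, one to N1 and one to C9, and no hydrogen at all. And at C9? It carries H9, a second hydrogen and the ethyl chain, along with its bond to C5. Now go to the right-hand side. There C5 holds the former H9 and N1 and is joined to C9 by a double bond, and C9 keeps one hydrogen and the ethyl chain. Which carbon gives up a hydrogen? C9. Which takes it? C5, its direct neighbour. So one hydrogen changes carbon, and C9-C5 rises to a double bond. The two methyl groups on N1 and the ethyl chain are drawn alike on both sides.

The step drawn here, read from left to right, is a 1,2-shift of hydrogen in a singlet carbene.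

The drawing gives you no energy and no place for the transition state, and for those we turn to the calculation. Two conventions come with it. Energies are given in electronic energy at B3LYP-D3(BJ)/def2-SVP in the gas phase, unless something else is named, and a barrier is counted from the minimum at the reactant end of the path. Also, by bond order is meant the Wiberg bond order in the IAO basis, by charge the IAO charge.

Now fix your eye on H9, the atom that moves between C9 and C5. In the calculation, at 26% of the stretch of the path in which the bonds change the electronic energy at B3LYP-D3(BJ)/def2-SVP in the gas phase is 16.4 kcal/mol above the minimum at the reactant end of the path, with H9-C5 at 1.56 Å (bond order 0.15), H9-C9 at 1.16 Å (0.76).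

Where does the transition state lie? The transition state comes at 57% of the stretch of the path in which the bonds change. And what do H9-C5 and H9-C9 look like at that place? At 57% of the stretch of the path in which the bonds change the electronic energy at B3LYP-D3(BJ)/def2-SVP in the gas phase is 28.3 kcal/mol above the minimum at the reactant end of the path, with H9-C5 at 1.29 Å (bond order 0.49), H9-C9 at 1.37 Å (0.42). How do you grade this transition state by its bond changes? Judged by how far the bond changes have come at the transition state, 53% on average (under 40% early, over 60% late), the transition state is central; the per cent of the stretch says where it lies on the way, which is another measure.

How high is the climb to it? The computed climb is a barrier of 28.3 kcal/mol in electronic energy above the minimum at the reactant end of the path at B3LYP-D3(BJ)/def2-SVP in the gas phase, and beside it stands a barrier of 30.6 kcal/mol in electronic energy above the minimum at the reactant end of the path at ωB97M-V/def2-TZVP//B3LYP-D3(BJ)/def2-SVP in the gas phase. The path has a single stage.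

Return now to H9-C5 and H9-C9 on the other side of the transition state. There, at 97% of the stretch of the path in which the bonds change the electronic energy at B3LYP-D3(BJ)/def2-SVP in the gas phase is 4.4 kcal/mol above the minimum at the reactant end of the path, with H9-C5 at 1.13 Å (bond order 0.88), H9-C9 at 1.76 Å (0.06). The point at 97% of that stretch is not the path's end: its energy stands 39.3 kcal/mol above the minimum at the product end of the path. The step as a whole comes with a reaction energy of -34.9 kcal/mol in electronic energy between the minima at the two ends of the path at B3LYP-D3(BJ)/def2-SVP in the gas phase.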